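I start from the drawing: `O=C1C=C([C@H](OC(/C=C/CC[CH:8]=[CH2:3])=O)CC=C(C)C)C(=O)c2c1c(O)ccc2O.[C:1](c1ccc(cc1)F)#[N+:4][O-:5]>>CC(=CC[C@H](C1=CC(c2c(O)ccc(O)c2C1=O)=O)OC(/C=C/CC[C@@H:8]1[O:5][N:4]=[C:1]([CH2:3]1)c1ccc(cc1)F)=O)C`. The forecaster thought that the aryl nitrile oxide would add across the terminal alkene of the ester side chain. In kind, the step is a cycloaddition of a nitrile oxide to a terminal alkene. The forecaster saw the structures, the bonds that change, the method and the questions, and no number.

Now I read the labels myself. C3 is the methylene end of the terminal alkene, and C8 is its other carbon. C8 carries the chain that runs to the ester. In the nitrile oxide C1 bears the fluorophenyl ring, and N4 is bonded to both C1 and O5. On the right of the arrow, C3-C1 is a new bond, and so is C8-O5. The product carries a new five-membered ring. The ester and the quinone rings are drawn the same on both sides.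

I go through the forecaster's reasoning on the barrier. The forecaster reasoned that the alkene would get little polar assistance. It reasoned that the main cost would be bending the linear dipole and distorting the alkene. It judged the nitrile oxide to be a reactive dipole. The forecaster pictured close contacts between the aryl group and the large naphthoquinone in the reactant. It expected some of those contacts to be lost at the remote terminal alkene, and that loss should raise the barrier.

Then the two forming bonds. The forecaster reasoned that C3-C1 would be the shorter contact at the transition state, because C1 and the terminal methylene C3 should overlap well. It expected C8-O5 at the substituted carbon to be the longer one despite oxygen's smaller radius.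

That ends the forecast. I turn to the calculation, and an energy needs a frame. Energies are gas-phase electronic energy, measured from the two partners' complex. Energies and coordinates were produced by the neural network potential OrbMol v2. The potential was built to copy ωB97M-V with def2-TZVPD. A small network taught on related steps at the potential's target DFT level corrected geometries and energies alike.

How high is the barrier? The computation yields a 17.4 kcal/mol barrier. The blind guess of 14.0 kcal/mol for the barrier lay 3.4 kcal/mol too low. The start is one located arrangement of the partners, in one conformer, which need not be the lowest.

What is the energy balance of the whole step? I write down a reaction energy that comes to -46.7 kcal/mol from start to end of the path.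

Now the bonds. Wiberg bond orders and charges stem from GFN2-xTB. The two new contacts show a bond order of 0.24 for C3-C1 in the transition state and a bond order of 0.17 for C8-O5. The old bonds around them show a bond order of 1.71 for C3-C8, a bond order of 2.07 for C1-N4 and a bond order of 1.38 for N4-O5.

The finished ring gives me two reference values: a C3-C1 distance of 1.50 Å at the path's product end and a C8-O5 distance of 1.45 Å in the path's last minimum.

I return to the saddle point for the carbon-carbon contact, where the computed structure shows C3-C1 measuring 2.20 Å at the saddle. The guess of 2.22 Å for C3-C1 ended up 0.02 Å too long.

The carbon-oxygen contact is my final item, with C8-O5 of length 2.31 Å at the transition state. The guess of 2.40 Å for C8-O5 proved 0.09 Å too long.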